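`C/[N+:2]([CH2-:6])=[CH:3]/c1ccc(F)cc1.FC(F)(F)[C:7]#[CH:4]`

The exam question: how does the step drawn here join its two reactants into one ring, how high is its barrier, and where on the path does the transition state lie?

The ring of atoms in which the bonds change has five members, N2, C3, C4, C7 and C6, and the reaction as drawn is `C/[N+:2]([CH2-:6])=[CH:3]/c1ccc(F)cc1.FC(F)(F)[C:7]#[CH:4]>>C[N:2]1[CH2:6][C:7](C(F)(F)F)=[CH:4][C@@H:3]1c1ccc(F)cc1`. As drawn, from left to right, this step is a 1,3-dipolar cycloaddition of an azomethine ylide to an alkyne.

In `C/[N+:2]([CH2-:6])=[CH:3]/c1ccc(F)cc1` N2 carries a methyl group and a formal positive charge. It is doubly bonded to C3, which holds the fluorophenyl group and one hydrogen, and singly bonded to C6, a methylene end with a formal negative charge. In `FC(F)(F)[C:7]#[CH:4]` C4 and C7 are joined by a triple bond; C7 carries the trifluoromethyl group and C4 a hydrogen. C3 and C6 are the two outer atoms of the chain through N2. In the drawn product C3 is bonded to C4 and C6 to C7: these two new bonds close the ring, and no bond breaks as drawn. The same drawing has a single bond at C3-N2 and a double bond at C4-C7, with the trifluoromethyl group on C7, next to C6, and the fluorophenyl group on C3, next to C4.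

The path can now be followed from the reactant end. Unless the sentence names something else, read every energy as electronic energy at B3LYP-D3(BJ)/def2-SVP in the gas phase and every barrier as measured from the complex of the two partners. Charges are IAO charges and bond orders are Wiberg bond orders in the IAO basis. The atoms to watch are C3, C4, C6 and C7. In the calculation, 1% of the way along the stretch of the path in which the bonds change, the electronic energy at B3LYP-D3(BJ)/def2-SVP in the gas phase lies 1.0 kcal/mol above the complex of the two partners; C3-C4 measures 2.78 Å (bond order 0.08), C6-C7 measures 2.78 Å (0.07).

How high is the barrier on this path? The calculation gives a barrier that comes to 1.7 kcal/mol above the complex of the two partners, in electronic energy at B3LYP-D3(BJ)/def2-SVP in the gas phase. Beside it stands a barrier that comes to 1.6 kcal/mol above the complex of the two partners, in electronic energy at ωB97M-V/def2-TZVP//B3LYP-D3(BJ)/def2-SVP in the gas phase.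

Where does the transition state lie? The transition state is reached at 22% of the stretch of the path in which the bonds change. How far have the two new bonds come there? The two forming bonds have made 14% of their change in bond order at the transition state, on average: by that measure (under 40% early, over 60% late) it is early; where it lies on the way, in per cent of the stretch, is another measure. The path runs in one stage.

Back to the atoms of the new ring, C3 and C4, C6 and C7. Along the computed path, 98% of the way along the stretch of the path in which the bonds change, the electronic energy at B3LYP-D3(BJ)/def2-SVP in the gas phase lies 60.3 kcal/mol below the complex of the two partners; C3-C4 measures 1.62 Å (bond order 0.94), C6-C7 measures 1.55 Å (0.96). The point at 98% of that stretch is not the path's end: its energy stands 20.9 kcal/mol above the minimum at the product end of the path. The calculation arrives at a reaction energy of -81.2 kcal/mol between the minima at the two ends of the path, in electronic energy at B3LYP-D3(BJ)/def2-SVP in the gas phase.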